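Two bonds have to be broken in `O=[c:9]1[o:2][c:3](-c2ccc(-c3ccc(F)cc3)o2)[n:5][s:7]1>>O=[C:9]=[O:2].Fc1ccc(-c2ccc([C:3]#[N+:5][S-:7])o2)cc1`: C3-O2 and S7-C9, and no new link between separate atoms has to be made. As drawn, from left to right, this step is a loss of carbon dioxide from a 1,3,4-oxathiazol-2-one to a nitrile sulfide.

The heterocycle of the reactant is a five-membered ring of the atoms C9, O2, C3, N5 and S7, in that order round the ring. C9 is a carbonyl carbon: it carries an exocyclic oxygen by a double bond and is joined in the ring to O2 on one side and S7 on the other. C3 stands between O2 and N5, is drawn with a double bond to N5, and carries the one substituent of the ring. That substituent is a furan ring, bound to C3 through a carbon next to the furan oxygen; the other carbon next to that oxygen bears a phenyl ring with fluorine para to the furan. N5 and S7 are joined by a single bond, and neither carries a further group or a hydrogen. The substituent holds no labelled atom, and none of its bonds stands among those that change.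

The ring opens at two places, C3-O2 and S7-C9, and this divides its five atoms into two sets. The pair C9 and O2, with the exocyclic oxygen, makes carbon dioxide, in which C9-O2 rises to a double bond and C9 bears two doubly bound oxygens. The atoms C3, N5 and S7 make an open chain on the furan: C3-N5 is a triple bond in this product, N5 bears a formal positive charge, and S7, bound to N5 alone, bears a formal negative charge.

Counted from the reactant at its lowest located minimum; in this class one molecule passes through the saddle point; all at B3LYP-D3(BJ)/def2-SVP, geometries and harmonic frequencies too, as an ideal gas at 298.15 K and 1 atm. Added here are the changes in zero-point energy and thermal enthalpy and the entropy term, which is minus the temperature times the change in entropy. 35.0 kcal/mol in electronic energy, 31.3 kcal/mol in free energy: a correction of -3.7 kcal/mol. The entropy term alone comes to -2.1 kcal/mol: a single molecule keeps its translation and nearly all its rotation on the way to the saddle point. Four in five of 197 counted reactions of the class show a correction from -4.0 kcal/mol to -2.9 kcal/mol, median -3.4 kcal/mol; here it lies inside that range. For a further reaction of the class: its electronic barrier less 3.4 kcal/mol, margin 0.6 kcal/mol: enough in at least four of five counted reactions. 35.0 kcal/mol less 3.4 kcal/mol leaves 31.6 kcal/mol; computed: 31.3 kcal/mol; the gap, 0.3 kcal/mol, lies inside the margin. This step's electronic barrier is better taken from ωB97M-V/def2-TZVP, which on the same geometries gives 42.9 kcal/mol.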